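In `N#CC[S@:4]([CH2:7][CH:1]=[CH2:9])=[O:8]>>N#CC[S:4][O:8][CH2:9][CH:1]=[CH2:7]` the bond C9-O8 has to be made and the bond C7-S4 has to be broken. Read from the drawing, S4 carries O8, C7 and a methylene group that bears the cyano group, and that methylene group stays on S4 on both sides. On the product side C1-C7 rises to a double bond, C9-C1 drops to a single bond and S4-O8 drops to a single bond.

As drawn, from left to right, this step is a [2,3]-sigmatropic rearrangement of an allylic sulfoxide or selenoxide (the Mislow-Evans type).

Where do the structures come from? The saddle point and the minima on both sides were optimised at B3LYP-D3(BJ)/def2-SVP. At that saddle point the reacting atoms S4, O8, C9, C1 and C7 form a ring of five atoms. Every other level met from here on is a single point on those geometries.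

How high is the barrier for this exchange of bonds, and on which side of zero does the reaction energy lie? Here the level is B3LYP-D3(BJ)/def2-SVP in the gas phase, energies are told in electronic energy and a barrier is measured from the reactant at its lowest located minimum, save where something else is named. The climb to the saddle point comes out as a barrier of 14.5 kcal/mol above the reactant at its lowest located minimum, in electronic energy at B3LYP-D3(BJ)/def2-SVP in the gas phase. For the whole step the calculation gives a reaction energy that comes to -7.2 kcal/mol between the reactant and the product, each at its lowest located minimum, in electronic energy at B3LYP-D3(BJ)/def2-SVP in the gas phase.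

What do the two numbers read at B3LYP/def2-SVP? Single points on the three structures yield a barrier of 14.7 kcal/mol above the reactant at its lowest located minimum, in electronic energy at B3LYP/def2-SVP//B3LYP-D3(BJ)/def2-SVP in the gas phase. The two minima there are separated by a reaction energy that comes to -8.5 kcal/mol between the reactant and the product, each at its lowest located minimum, in electronic energy at B3LYP/def2-SVP//B3LYP-D3(BJ)/def2-SVP in the gas phase. Set against B3LYP-D3(BJ)/def2-SVP, B3LYP/def2-SVP//B3LYP-D3(BJ)/def2-SVP moves the barrier, counted from the reactant at its lowest located minimum, by 0.2 kcal/mol: the two values count as about the same; both barriers are in electronic energy in the gas phase.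

And with another basis set, at B3LYP-D3(BJ)/6-31G(d)? The saddle point now stands at a barrier of 16.2 kcal/mol above the reactant at its lowest located minimum, in electronic energy at B3LYP-D3(BJ)/6-31G(d)//B3LYP-D3(BJ)/def2-SVP in the gas phase. The two ends of the step show a reaction energy that comes to -4.5 kcal/mol between the reactant and the product, each at its lowest located minimum, in electronic energy at B3LYP-D3(BJ)/6-31G(d)//B3LYP-D3(BJ)/def2-SVP in the gas phase. Set against B3LYP-D3(BJ)/def2-SVP, B3LYP-D3(BJ)/6-31G(d)//B3LYP-D3(BJ)/def2-SVP raises the barrier, counted from the reactant at its lowest located minimum, by 1.7 kcal/mol; both barriers are in electronic energy in the gas phase.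

What does ωB97X-D/def2-SVP make of these geometries? Single points on those geometries yield a barrier of 20.7 kcal/mol above the reactant at its lowest located minimum, in electronic energy at ωB97X-D/def2-SVP//B3LYP-D3(BJ)/def2-SVP in the gas phase. Its two minima show a reaction energy that comes to -8.4 kcal/mol between the reactant and the product, each at its lowest located minimum, in electronic energy at ωB97X-D/def2-SVP//B3LYP-D3(BJ)/def2-SVP in the gas phase. Set against B3LYP-D3(BJ)/def2-SVP, ωB97X-D/def2-SVP//B3LYP-D3(BJ)/def2-SVP raises the barrier, counted from the reactant at its lowest located minimum, by 6.2 kcal/mol; both barriers are in electronic energy in the gas phase.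

The next question is the basis set of that family, at ωB97X-D/6-311+G(d,p). Here the saddle point stands at a barrier of 22.6 kcal/mol above the reactant at its lowest located minimum, in electronic energy at ωB97X-D/6-311+G(d,p)//B3LYP-D3(BJ)/def2-SVP in the gas phase. The step as a whole has a reaction energy that comes to -4.1 kcal/mol between the reactant and the product, each at its lowest located minimum, in electronic energy at ωB97X-D/6-311+G(d,p)//B3LYP-D3(BJ)/def2-SVP in the gas phase. Set against B3LYP-D3(BJ)/def2-SVP, ωB97X-D/6-311+G(d,p)//B3LYP-D3(BJ)/def2-SVP raises the barrier, counted from the reactant at its lowest located minimum, by 8.1 kcal/mol; both barriers are in electronic energy in the gas phase.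

One level remains, PBE0-D3(BJ)/def2-TZVP, and the same two questions go to it. The saddle point comes out with a barrier of 24.6 kcal/mol above the reactant at its lowest located minimum, in electronic energy at PBE0-D3(BJ)/def2-TZVP//B3LYP-D3(BJ)/def2-SVP in the gas phase. For the two ends of the step, single points on those geometries yield a reaction energy that comes to 6.3 kcal/mol between the reactant and the product, each at its lowest located minimum, in electronic energy at PBE0-D3(BJ)/def2-TZVP//B3LYP-D3(BJ)/def2-SVP in the gas phase. Set against B3LYP-D3(BJ)/def2-SVP, PBE0-D3(BJ)/def2-TZVP//B3LYP-D3(BJ)/def2-SVP raises the barrier, counted from the reactant at its lowest located minimum, by 10.1 kcal/mol; both barriers are in electronic energy in the gas phase. Outside that comparison, ωB97M-V/def2-TZVP, which benchmarks usually find more accurate, gives this step a barrier of 27.1 kcal/mol and a reaction energy of +2.7 kcal/mol on the same geometries. In electronic energy the step is therefore uphill, not downhill.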